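Let us put the step on the board: `CCC(=O)[C:3]1=[C:5](OC)[CH2:8][C:2](=O)[O:1][CH2:4]1>>CCC(=O)[C:3]([C:5](OC)=[CH2:8])=[CH2:4].O=[C:2]=[O:1]`. The forecaster pictured the ring electrons reorganising through one cyclic array. It thought a carbon-oxygen single bond and a carbon-carbon single bond would have to loosen in the same motion.

Before we follow that thought, let us read the drawing with care. We have a six-membered ring with one oxygen in it. Going round from the oxygen, O1 is bonded to the carbonyl carbon C2, C2 to the methylene carbon C8, C8 to C5, C5 by a double bond to C3, C3 to the methylene carbon C4, and C4 back to O1. C5 carries the methoxy group, and C3 carries the acyl group. On the right of the arrow, C8-C2 breaks and C4-O1 breaks. O1-C2 rises to a double bond, and C2 departs with both oxygens as carbon dioxide. C8-C5 and C3-C4 each rise to a double bond, while C5-C3 drops to a single bond. As drawn, from left to right, this step is a retro-hetero-Diels-Alder loss of carbon dioxide from a 3,6-dihydro-2-pyranone to a diene.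

The forecaster reasoned that the release of a very stable small molecule would have to pay for the loosening of both bonds. The barrier in free energy was thought to reflect that double cost. The forecaster then turned to the substituents. It argued that the methoxy group on C5 would spread developing positive character at C4 across C3 and C5. It expected O1 to depart with carboxylate-like negative character. The forecaster thought the acyl group on C3 would help to stabilise the emerging diene. It reasoned that negative character on C8 would be unfavourable next to the donor on C5. The forecaster concluded that C4-O1 would stretch further than C8-C2, and it expected both to stretch well past a normal single bond. The forecaster pictured a transition state roughly midway between reactant and separated products.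

Now we go to the calculation, and we stay with the geometry for a while. We take the carbon-carbon bond now. The calculation has C8-C2 at 1.53 Å at the reactant end of the path, and the path then takes it to C8-C2 at 1.73 Å at the transition state. The forecast of 2.02 Å for C8-C2 came out 0.29 Å too long.

Then the carbon-oxygen bond. Here the path runs from C4-O1 at 1.44 Å at the reactant end of the path to C4-O1 at 2.26 Å at the transition state. The forecast of 2.15 Å for C4-O1 came out 0.11 Å too short, which counts as a hit.

Let us turn from distances to the electrons. The charges are IAO charges and the bond orders are of Wiberg's kind, in the IAO basis, at B3LYP-D3(BJ)/def2-SVP. The two bonds on their way out appear as C8-C2 with a bond order of 0.66 at the transition state and C4-O1 with a bond order of 0.24. Three bonds are drawn double on the right of the arrow, and we write them up next. The board now carries C8-C5 with a bond order of 1.21, C3-C4 with a bond order of 1.52 and O1-C2 with a bond order of 1.52. One bond of our list remains, and for it we have C5-C3 with a bond order of 1.24. C8-C2 has made 31% of its change in bond order, and C4-O1 has made 74% of its change in bond order. The two breaking bonds have made 52% of their change in bond order on average. The blind forecast that the transition state would be central holds: the transition state is central. The path runs in one stage.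

We come to the energies. Barriers are counted from the reactant at its lowest located minimum; unless something else is named they are given in free energy (low modes after Grimme, 1 atm), in the gas phase, at ωB97M-V/def2-TZVP//B3LYP-D3(BJ)/def2-SVP. For the whole step, the calculation gives a -12.5 kcal/mol reaction energy in free energy (low modes after Grimme, 1 atm) between the separate, relaxed molecules of the two sides at ωB97M-V/def2-TZVP//B3LYP-D3(BJ)/def2-SVP in the gas phase. The climb to the transition state comes out as a barrier of 35.6 kcal/mol in free energy (low modes after Grimme, 1 atm) above the reactant at its lowest located minimum at ωB97M-V/def2-TZVP//B3LYP-D3(BJ)/def2-SVP in the gas phase. The blind forecast of 33.0 kcal/mol for the barrier in free energy (low modes after Grimme, 1 atm) above the reactant at its lowest located minimum at ωB97M-V/def2-TZVP//B3LYP-D3(BJ)/def2-SVP in the gas phase came out 2.6 kcal/mol too low.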